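`Br[C:3]#[N+:9][O-:1].C[C:6](C)=[S:8]`

Five atoms make up the ring in which the bonds change: C3, N9, O1, C6 and S8. This discussion takes one reaction with four members, and the methyl member is drawn as `Br[C:3]#[N+:9][O-:1].C[C:6](C)=[S:8]>>C[C:6]1(C)[O:1][N:9]=[C:3](Br)[S:8]1`. The molecule `[O-:1][N+:9]#[C:3]Br` brings a chain of bromine, C3, N9 and O1, and the molecule `C[C:6](C)=[S:8]` brings the double bond between C6 and S8. On the drawing, C3 and O1 of the chain each meet one end of that double bond. Two bonds form, C3-S8 and O1-C6, and the product `C[C:6]1(C)[O:1][N:9]=[C:3](Br)[S:8]1` holds them in a five-membered ring of O1, N9, C3, S8 and C6. No bond breaks as drawn. S8-C6 drops to a single bond. C3-N9, a triple bond on the left of the arrow, stands as a double bond in the ring, and the bromine stays on C3. O1 and N9 are joined on both sides of the arrow, and their formal charges, negative on O1 and positive on N9, are absent from the ring.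

All of this is common to the four members. The bromine compound is the same throughout, and C6 carries one methyl group in every case. The variation lies in the second group on C6, which is bonded directly to that reacting atom. In the order of this discussion, the varied molecules are `CC(C)=S`, `COCC(C)=S`, `CCC(C)=S` and `CC(=S)c1ncco1`.

As drawn, they fall into two groups. The methyl, methoxymethyl and ethyl members attach through a saturated carbon atom. In the ethyl member that carbon bears a further carbon, and in the methoxymethyl member it bears an ether oxygen. The oxazol-2-yl member attaches through a ring carbon that carries both the ring oxygen and the ring nitrogen, and the carbon-nitrogen double bond of that five-membered ring starts at the atom joined to C6. The product of this member is `C[C@:6]1(c2ncco2)[O:1][N:9]=[C:3](Br)[S:8]1`. The drawings also separate the methyl member from the other three in a second way: its C6 bears two like groups in the product, while in the other three C6 bears four different groups.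

The reacting atoms stay the same in every member, and the ring at the transition state has five atoms in all four. Three questions are therefore open. How high is the barrier in each member? How do the reaction energies compare? And what does each transition state look like in terms of its two new bonds? The discussion keeps to these four members and makes no claim about causes.

The first question calls for a convention: unless something else is named, an energy here is an electronic energy at ωB97M-V/def2-TZVP on geometries from B3LYP-D3(BJ)/def2-SVP in the gas phase, and a barrier is counted from the separated molecules. The methyl and methoxymethyl members make a convenient pair, and the calculation finds that the barrier in electronic energy above the separated molecules at ωB97M-V/def2-TZVP//B3LYP-D3(BJ)/def2-SVP in the gas phase for the methyl member, 3.1 kcal/mol, and that for the methoxymethyl member, 3.0 kcal/mol, are about the same. The remaining two members form the second pair, where the barrier in electronic energy above the separated molecules at ωB97M-V/def2-TZVP//B3LYP-D3(BJ)/def2-SVP in the gas phase for the ethyl member, 3.3 kcal/mol, and that for the oxazol-2-yl member, 4.2 kcal/mol, are about the same. Over all four, the computed spread is a range of 1.2 kcal/mol between the lowest and the highest value of the barrier in electronic energy above the separated molecules at ωB97M-V/def2-TZVP//B3LYP-D3(BJ)/def2-SVP in the gas phase in the series.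

Energies taken directly on the optimised structures form a second set, with a range of 0.7 kcal/mol between the lowest and the highest value of the barrier in electronic energy above the separated molecules at B3LYP-D3(BJ)/def2-SVP in the gas phase in the series. Within that set, the methyl member has a barrier of -0.9 kcal/mol in electronic energy above the separated molecules at B3LYP-D3(BJ)/def2-SVP in the gas phase for the methyl member. The oxazol-2-yl member, for its part, has a barrier of -0.6 kcal/mol in electronic energy above the separated molecules at B3LYP-D3(BJ)/def2-SVP in the gas phase for the oxazol-2-yl member.

The second question moves to the far side of the arrow, to the ring products and the separated starting molecules. In rising order of the reaction energy in electronic energy between the separate, relaxed molecules of the two sides at ωB97M-V/def2-TZVP//B3LYP-D3(BJ)/def2-SVP in the gas phase: the ethyl member, -55.3 kcal/mol, and the methoxymethyl member, -55.0 kcal/mol, and the methyl member, -54.4 kcal/mol, about the same; the oxazol-2-yl member, -50.1 kcal/mol.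

The third question returns to the transition state, and it needs a measure of bonding: by bond order is meant the Wiberg bond order in the IAO basis, at B3LYP-D3(BJ)/def2-SVP. As for the position on the path, the transition state is early in all four members. The varied group is bonded to C6, which takes the new bond to O1, while S8, the atom that bonds to C3, is separated from the group by C6. Does a change of group show at O1-C6, at C3-S8, or at both? For the two methyl groups on C6, C3-S8 has covered 21% of the way to its product bond order at the transition state of the methyl member, and O1-C6 has covered 18% of the way to its product bond order. Across that pair, the two forming bonds have made 20% of their change in bond order on average.

The ether oxygen brings a second pair of values: C3-S8 has covered 21% of the way to its product bond order at the transition state of the methoxymethyl member, and O1-C6 has covered 19% of the way to its product bond order. With the ethyl group on C6, C3-S8 has covered 22% of the way to its product bond order at the transition state of the ethyl member, and O1-C6 has covered 18% of the way to its product bond order. The group joined through a ring carbon gives the fourth pair: C3-S8 has covered 26% of the way to its product bond order at the transition state of the oxazol-2-yl member, and O1-C6 has covered 14% of the way to its product bond order. Across this pair, the two forming bonds have made 20% of their change in bond order on average.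

How evenly the two bonds change has a measure of its own. In rising order of the synchronicity at the transition state: the oxazol-2-yl member, 0.71; the ethyl member, 0.90, and the methyl member, 0.93, and the methoxymethyl member, 0.94, about the same.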